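`CC[C:2](C)=[N+:4]=[N-:3].C1COC([C:6]#[CH:7])O1`

Two bonds have to be made, C2-C7 and N3-C6, and the reaction as drawn is `CC[C:2](C)=[N+:4]=[N-:3].C1COC([C:6]#[CH:7])O1>>CC[C@@:2]1(C)[N:4]=[N:3][C:6](C2OCCO2)=[CH:7]1`. The step drawn here, read from left to right, is a 1,3-dipolar cycloaddition of a diazo compound to an alkyne.

Read the left side group by group, the way you check the label on a bottle. In the diazo compound, C2 carries a methyl and an ethyl group and is double-bonded to N4, and N4 is double-bonded to the end nitrogen N3; the formal plus sits on N4 and the formal minus on N3. In the alkyne, C7 is the end carbon with its hydrogen, and C6 carries a ring with two oxygens.

On the right, the formal charges are gone. C2, N4, N3, C6 and C7 now make up a new ring of five atoms. N3 sits on C6, the carbon with the oxygen ring, and C2 sits on C7, the carbon with the hydrogen. C2-N4 drops to a single bond, which leaves C2 with four single bonds: methyl, ethyl, N4 and C7. C7-C6 is drawn triple on the left and double on the right, and N4-N3 is drawn double on both sides.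

To read the numbers, start here: unless the sentence names something else, read every energy as electronic energy at B3LYP-D3(BJ)/def2-SVP in the gas phase and every barrier as measured from the complex of the two partners. The bond orders are of Wiberg's kind, in the IAO basis and the charges are IAO charges.

Take the two gaps that have to close, C2-C7 and N3-C6: at 4% of the stretch of the path in which the bonds change, the electronic energy at B3LYP-D3(BJ)/def2-SVP in the gas phase is 9.3 kcal/mol above the complex of the two partners, with C2-C7 at 2.58 Å (bond order 0.07), N3-C6 at 2.65 Å (0.06).

Where on that stretch does the transition state lie? The transition state comes at 30% of the stretch of the path in which the bonds change. And how high is that top? Its height comes out as a 14.3 kcal/mol barrier above the complex of the two partners, in electronic energy at B3LYP-D3(BJ)/def2-SVP in the gas phase. Beside it stands a 14.9 kcal/mol barrier above the complex of the two partners, in electronic energy at ωB97M-V/def2-TZVP//B3LYP-D3(BJ)/def2-SVP in the gas phase.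

Is that transition state early or late? Early or late is judged here by the bond orders: on average the two forming bonds have come 24% of their way at the transition state (early under 40%, late over 60%), which makes it early; the place on the way, in per cent of the stretch, is a second measure. The path runs in one stage.

Now look again at C2-C7 and N3-C6: at 96% of the stretch of the path in which the bonds change, the electronic energy at B3LYP-D3(BJ)/def2-SVP in the gas phase is 36.2 kcal/mol below the complex of the two partners, with C2-C7 at 1.56 Å (bond order 0.97), N3-C6 at 1.58 Å (0.96). At 96% of that stretch the path is not yet at its end: the energy there lies 15.8 kcal/mol above the minimum at the product end of the path. The step as a whole comes out at a -52.0 kcal/mol reaction energy between the minima at the two ends of the path, in electronic energy at B3LYP-D3(BJ)/def2-SVP in the gas phase.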